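`CC(=O)[CH:9]=[N+:6]=[N-:3].COC[C:1]#[CH:4]`

Trust nothing yet except the drawing. C9 of `CC(=O)[CH:9]=[N+:6]=[N-:3]` carries one hydrogen and an acetyl group, whose carbonyl carbon is bonded directly to C9. Its remaining neighbour is N6, which is bonded in turn to the terminal N3. The formal charges sit on the two nitrogens: plus on N6, minus on N3. In `COC[C:1]#[CH:4]`, C4 is the terminal alkyne carbon and bears one hydrogen, while C1 bears a methoxymethyl group, attached through its methylene carbon. N3 has no substituent at all, and C4 has only its hydrogen. The acetyl and methoxymethyl groups therefore stand on C9 and C1, the pair of carbons that the drawing joins.

The drawing in full: `CC(=O)[CH:9]=[N+:6]=[N-:3].COC[C:1]#[CH:4]>>COC[C:1]1=[CH:4][N:3]=[N:6][C@H:9]1C(C)=O`. The step drawn here, read from left to right, is a 1,3-dipolar cycloaddition of a diazo compound to an alkyne.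

Two bonds form, C9-C1 and N3-C4. C9-N6 drops to a single bond. The triple bond C1-C4 is drawn as a double bond on the right-hand side. The product `COC[C:1]1=[CH:4][N:3]=[N:6][C@H:9]1C(C)=O` has a ring of five atoms. Going round it, one meets C1, C4, N3, N6 and C9, and the two substituents end up on neighbouring ring atoms.

So much for the structures. A drawing carries no energies, and a sceptic asks the calculation for those, on two stated conventions. Unless something else is named, barriers are counted from the complex of the two partners and given in electronic energy, in the gas phase, at B3LYP-D3(BJ)/def2-SVP. By bond order is meant the Wiberg bond order in the IAO basis, by charge the IAO charge.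

Take C9 and C1, and N3 and C4, the two pairs of atoms unbonded in the drawn reactants. Where do they stand near the start of the stretch? 1% of the way along the stretch of the path in which the bonds change, the electronic energy at B3LYP-D3(BJ)/def2-SVP in the gas phase lies 11.9 kcal/mol above the complex of the two partners; C9-C1 measures 2.64 Å (bond order 0.05), N3-C4 measures 2.54 Å (0.06).

Where does the transition state lie? 35% of the stretch of the path in which the bonds change lies before the transition state.

How high does it stand? In the calculation the climb comes out as a 20.9 kcal/mol barrier at B3LYP-D3(BJ)/def2-SVP in the gas phase, in electronic energy, above the complex of the two partners, set beside a 23.3 kcal/mol barrier at ωB97M-V/def2-TZVP//B3LYP-D3(BJ)/def2-SVP in the gas phase, in electronic energy, above the complex of the two partners.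

And how far have the bond changes come at that saddle point? Judged by how far the bond changes have come at the transition state, 28% on average (under 40% early, over 60% late), the transition state is early; the per cent of the stretch says where it lies on the way, which is another measure. The path has a single stage.

Now back to C9-C1 and N3-C4. What do they measure on the far side of the saddle point? 74% of the way along the stretch of the path in which the bonds change, the electronic energy at B3LYP-D3(BJ)/def2-SVP in the gas phase lies 5.8 kcal/mol below the complex of the two partners; C9-C1 measures 1.80 Å (bond order 0.81), N3-C4 measures 1.79 Å (0.82).

The point at 74% of that stretch is not the path's end: its energy stands 35.6 kcal/mol above the minimum at the product end of the path. Across the step the calculation finds a -41.4 kcal/mol reaction energy at B3LYP-D3(BJ)/def2-SVP in the gas phase, in electronic energy, between the minima at the two ends of the path.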